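Which bonds are new and which are gone in the step `COC(=O)[CH:3]=[N+:9]=[N-:2].CC[C:5](C)=[CH2:8]>>CC[C@:5]1(C)[N:2]=[N:9][C@@H:3](C(=O)OC)[CH2:8]1`, and where does this step stand in its class?

C3 of the diazo compound `COC(=O)[CH:3]=[N+:9]=[N-:2]` bears a methyl ester group and one hydrogen, and the alkene `CC[C:5](C)=[CH2:8]` has a bare methylene end at C8 and a methyl and an ethyl group on C5. The product is `CC[C@:5]1(C)[N:2]=[N:9][C@@H:3](C(=O)OC)[CH2:8]1`.

As drawn, from left to right, this step is a 1,3-dipolar cycloaddition of a diazo compound to an alkene.

The diazo compound is drawn as the chain C3, N9, N2, with a formal positive charge on N9 and a formal negative charge on N2; the product carries no formal charges. Two bonds form: C3-C8 joins the carbon with the ester group to the methylene end of the alkene, and N2-C5 joins the terminal nitrogen to the carbon with the methyl and ethyl groups. C3-N9 drops to a single bond, and C8-C5 drops to a single bond. Every atom of both reactants stands in the one product molecule, whose five-membered ring consists of C3, C8, C5, N2 and N9 and has a double bond between the two nitrogens. C3 and C5 are each drawn with a defined configuration in the product; neither reactant has a stereocentre.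

A reaction energy is the difference between the separate, relaxed molecules of the two sides; electronic energies in the gas phase are used throughout; the two levels differ in how the energy is computed, not in the structures: the geometries are those of B3LYP-D3(BJ)/def2-SVP. For this step the calculation gives a reaction energy of -21.3 kcal/mol at B3LYP/def2-SVP and of -29.0 kcal/mol at B3LYP-D3(BJ)/def2-SVP; that is a shift of -7.7 kcal/mol. Over 719 counted steps of this class, the median shift is -7.8 kcal/mol and eight of ten fall between -9.7 kcal/mol and -6.3 kcal/mol; this step, one of those counted, lies inside that span. Given a further step of the class, the reaction energy at B3LYP-D3(BJ)/def2-SVP is estimated as the one at B3LYP/def2-SVP less 7.8 kcal/mol, usually to within 1.9 kcal/mol, that span's farthest reach from its median; the margin tells how well the one level can stand in for the other in this class, not how accurate either is. On this step: -21.3 kcal/mol less 7.8 kcal/mol gives -29.1 kcal/mol; at B3LYP-D3(BJ)/def2-SVP the calculation gives -29.0 kcal/mol; the two values lie 0.1 kcal/mol apart, inside the margin.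

How often such an estimate holds was counted on some computed cases of the class; for further cases it may hold less often.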